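How near can someone get to the barrier of this step with nothing but the drawn structures?

Let us begin with what the forecaster could see, and what not. It had the structures, the two bonds that change, and the setting of the calculation; it had no number from that calculation. Here is the reaction as drawn: `c1cc(ccc1Nc1nc(OCCNC(c2ccccc2F)=O)n[c:1]([Cl:8])n1)N1CCOCC1=O.c1c[n-:7]cc1>>c1c(Nc2n[c:1](-[n:7]3cccc3)nc(OCCNC(=O)c3c(cccc3)F)n2)ccc(c1)N1CCOCC1=O.[Cl-:8]`. The drawing shows an attack by an anion at a halogen-bearing aromatic carbon. The substrate carries a six-membered ring with three ring nitrogens. One carbon of that ring, C1, bears Cl8. The pyrrolide carries its negative charge on N7. C1-N7 forms, C1-Cl8 breaks, and Cl8 leaves as chloride.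

Now follow the forecaster's thinking. The forecaster reasoned that the three ring nitrogens could share the incoming negative charge, and that this would make C1 a good electrophile. The forecaster argued that the step should release energy, since pyrrolide is a stronger base than chloride. It concluded that C1-N7 should be long at the transition state, well above a normal single bond. It expected C1-Cl8 to be only moderately stretched, because the ring should take up much of the charge before chloride departs. The forecaster assumed that the addition itself would be easy on so activated a ring. It reasoned that the anion would have to give up some of the attraction that holds it to the substrate, and that charge would have to localise on N7. It concluded that these two costs should set the height of the barrier.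

Now the calculation. Behind both geometries and energies stands the neural network potential OrbMol v2. Values are gas-phase electronic energy, counted from the complex of both partners. The step as a whole comes with a reaction energy of -52.2 kcal/mol from start to end of the path, the products staying together as one complex. For the climb itself, the calculation shows a barrier of 8.4 kcal/mol. The blind forecast of 10.0 kcal/mol for the barrier lies 1.6 kcal/mol over the calculated value. Just one starting conformer and arrangement of the partners was followed.

Next come the two bonds. Bond orders (Wiberg) and charges come from GFN2-xTB. The optimised structures set C1-N7 at 2.27 Å at the saddle beside C1-N7 of length 1.40 Å at the end of the path. The blind guess of 2.00 Å for C1-N7 in the transition state is 0.27 Å shorter than the calculated value. Along with that length goes a bond order of 0.26 for C1-N7. The other bond shows a bond order of 0.96 for C1-Cl8. Its two lengths are C1-Cl8 at 1.74 Å at the path's start and C1-Cl8 at 1.74 Å in the transition state. The forecast of 1.87 Å for C1-Cl8 is 0.13 Å longer than the calculated value. The potential stands in for ωB97M-V/def2-TZVPD. A fit to DFT on like steps lowered the energy of the saddle point by three tenths of a kcal/mol.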